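An isoquinoline carries a pyridine ring through a single bond in `C[C:1]([C:3]([NH:6][c:5]1nc(-c2ncccc2)cc2c1cccc2)=[O:4])(C)C`, compound P; its ring carbon C5, beside the ring nitrogen, holds the amide nitrogen N6, while the carbonyl carbon C3 bears C1 with three methyl groups. A pyrazole with a cyclopropyl group and a pyridine ring appears in `c1c(nccc1)-c1c(C2CC2)[c:9]([nH:10]n1)[NH:13][C:14](=[O:8])[c:11]1ccccc1[O:7]C`, compound Q; its ring carbon C9 holds N13, H10 sits on the neighbouring ring nitrogen, and the carbonyl carbon C14 is bonded to C11 of a benzene ring whose next carbon bears the methoxy oxygen O7. A dihydropyridine fused to a dimethylated pyrimidinedione forms the core of `c12NC(C)=[C:19]([C@H](c2c(=O)n(C)c(=O)n1C)c1cc(ccc1)Br)[C:16]([NH:17][c:20]1sccn1)=[O:15]`, compound R; its alkene carbon C19 bears the carbonyl carbon C16, N17 holds the thiazole carbon C20, and a bromophenyl group sits on the neighbouring ring carbon. Each shows a turn around the bond from carbon to nitrogen of an N-aryl amide. Each amide nitrogen carries one hydrogen and one ring carbon. Behind structures and energies stands a neural network potential, OrbMol v2. How do the three barriers rank? Before the turn C5 of compound P stands on the side of O4, and after the turn H6 does. C3-N6 of compound P goes from 1.38 Å before the turn to 1.46 Å at the transition state and to 1.39 Å after the turn. A turn about C1-C3 of compound P comes with the motion, and a turn about N6-C5 of compound P comes with the motion. Before the turn C9 of compound Q stands on the side of O8, and after the turn H13 does. At the transition state C14-N13 of compound Q comes to 1.45 Å; it is 1.36 Å before the turn and 1.38 Å after the turn. At the saddle point the distance H13···O7 of compound Q comes to 3.7 Å; it is 1.9 Å before the turn and 3.7 Å after the turn. Before the turn H10···O7 of compound Q is 5.3 Å, at the transition state 2.2 Å, after the turn 3.4 Å. H10···O8 of compound Q is 2.1 Å before the turn, 3.7 Å in the transition structure and 4.2 Å after the turn. C11-C14 of compound Q turns as well on the way, and N13-C9 of compound Q turns as well on the way. The potential imitates ωB97M-V with def2-TZVPD. C20 and H17 of compound R trade places: C20 is on the side of O15 before the turn, H17 after the turn. At the transition state C16-N17 of compound R comes to 1.45 Å; it is 1.37 Å before the turn and 1.38 Å after the turn. A turn about C19-C16 of compound R comes with the motion. The measure is gas-phase electronic energy, from the starting minimum. The calculation returns a barrier of 10.5 kcal/mol for compound P. A single starting conformer stands behind each barrier. The step of compound P ends 3.6 kcal/mol above its start. The series continues with a climb of 17.0 kcal/mol to the saddle point for compound R. The second minimum of compound R sits 6.3 kcal/mol above the first. A single way over the top was located per molecule, and others may exist. The last entry is a barrier of 22.1 kcal/mol for compound Q. The end of compound Q lies 7.2 kcal/mol above the start. Ranked by rising barrier: compound P, compound R, compound Q. The carbonyl carbons bear a quaternary carbon, a benzene carbon and an alkene carbon, and the amide nitrogens hold isoquinoline, pyrazole and thiazole rings. These molecules differ in more than the groups next to the axis.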